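Start with what hangs on the reacting atoms in `C[C:1]#[N+:2][N-:9]/[C:8](C)=[N:7]/C1OCCO1>>C[c:1]1[n:2][n:9][c:8](C)[n:7]1C1OCCO1`.

As drawn, from left to right, this step is a ring closure of an N-imidoyl nitrile imine to a 4H-1,2,4-triazole.

In the reactant, C1 carries a methyl group and a triple bond to N2. N2 bears a formal plus charge, and its neighbour N9 bears a formal minus charge. N9 is singly bonded to C8, which carries another methyl group and a double bond to N7. On N7 sits a dioxolane ring, attached through the carbon between its two oxygens. The open chain runs from C1 through N2, N9 and C8 to N7, and the new bond C1-N7 forms between its two ends, so a five-membered ring closes. C1-N2 goes from a triple bond to a double bond. With the product written in alternating bonds, N9-C8 rises to a double bond and C8-N7 drops to a single bond. N7 then has three single bonds, to C1, to C8 and to the dioxolane carbon, and the product carries no formal charges.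

The structures are the gas-phase ones throughout, and a solvent model is laid on them in single-point calculations; one level serves throughout, B3LYP-D3(BJ)/def2-SVP, and the energies are electronic; every barrier is taken from the reactant at its lowest located minimum. From the gas phase to a conductor-like polarizable continuum model of toluene this step's barrier goes from 4.3 kcal/mol to 5.1 kcal/mol, a shift of +0.8 kcal/mol with the change of medium. Taking the 44 counted steps of the class together, the barrier shifts by a median of +0.5 kcal/mol, in eight of ten steps by +0.2 kcal/mol to +0.8 kcal/mol; this step is one of the counted; it lies at the upper edge of that span. Turning to a further step of this class, the estimate of the barrier in the conductor-like model of toluene is the value in the gas phase plus 0.5 kcal/mol; the margin on that is 0.3 kcal/mol, the farthest that the span runs from its median; the margin takes up the spread of the shift: how near a continuum model comes to a real solvent is another matter; the margin of this class is larger than half of its median shift (0.3 kcal/mol against 0.5 kcal/mol): in eight of ten counted steps the barrier shifts the same way, by +0.2 kcal/mol at one end and +0.8 kcal/mol at the other. For the step at hand, 4.3 kcal/mol plus 0.5 kcal/mol gives 4.8 kcal/mol, and the calculation in the conductor-like model of toluene has 5.1 kcal/mol; the two lie 0.3 kcal/mol apart, inside the margin; the barrier in the gas phase, left as it is, lies 0.8 kcal/mol from the value computed in the conductor-like model of toluene.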